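I read a drawing before I read any energy. At the reactant end of the path, the atoms are bonded as on the left of this scheme: `C[C:2](C)=[CH:4][N+](=O)[O-].Fc1c(F)c(F)c([C:3](=[O:6])[O:7][OH:9])c(F)c1F>>C[C:2]1(C)[C@@H:4]([N+](=O)[O-])[O:9]1.Fc1c(F)c(F)c([C:3]([OH:6])=[O:7])c(F)c1F`.

The step drawn here, read from left to right, is an epoxidation of an alkene by a peracid (the Prilezhaev reaction).

On the left, C2 carries two methyl groups and a double bond to C4, and C4 carries the nitro group and one hydrogen. In the other molecule, C3 is attached to the ring with its five fluorines, O6 is double-bonded to C3, and O7 is single-bonded to C3. O7 is joined to O9, and O9 carries H9. On the right, C2, C4 and O9 make a three-membered ring that keeps the two methyl groups on C2 and the nitro group on C4. The acid left over has the former H9 on O6. So C2-O9, C4-O9 and H9-O6 form, while O9-H9 and O9-O7 break. As drawn, C2-C4 drops to a single bond, C3-O6 drops to a single bond and O7-C3 rises to a double bond. O9 is the atom to watch: it gives up O7 and H9 and takes on C2 and C4.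

From here on, the level is B3LYP-D3(BJ)/def2-SVP in the gas phase and the energies are given in electronic energy, unless something else is named; a barrier is counted from the complex of the two partners. For the bonds, the bond orders are of Wiberg's kind, in the IAO basis and the charges are IAO charges.

Take O9 with its bonds to C4 and O7. Once 24% of the stretch of the path in which the bonds change lies behind, the electronic energy at B3LYP-D3(BJ)/def2-SVP in the gas phase has come to 21.7 kcal/mol above the complex of the two partners; C2-O9 measures 2.34 Å (bond order 0.14), C4-O9 measures 2.01 Å (0.27), H9-O6 measures 1.68 Å (0.12), O9-H9 measures 1.00 Å (0.73), O9-O7 measures 1.76 Å (0.62).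

Where does the transition state lie? The transition state lies at 33% of the stretch of the path in which the bonds change. How high is the climb to it? The calculation has it as a 23.2 kcal/mol barrier above the complex of the two partners, in electronic energy at B3LYP-D3(BJ)/def2-SVP in the gas phase, next to a 30.9 kcal/mol barrier above the complex of the two partners, in electronic energy at ωB97M-V/def2-TZVP//B3LYP-D3(BJ)/def2-SVP in the gas phase. How far have the bond changes come at that point? Judged by how far the bond changes have come at the transition state, 28% on average (under 40% early, over 60% late), the transition state is early; the per cent of the stretch says where it lies on the way, which is another measure. Which of the two new bonds to carbon has come further there? At the transition state, C4-O9 is further along than C2-O9. And how do the two bonds that break on O9 compare there? O9-O7 is further along than O9-H9 at the transition state.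

Do the bonds change together or one after the other? Along the path O9-O7 changes before O9-H9, and along the path C2-O9 lags behind C4-O9. Along the path H9-O6 and O9-H9 change together. For the new ring, C4-O9 reaches half of its change at 37% of the stretch of the path in which the bonds change, and C2-O9 reaches half of its change at 64% of that stretch. The path has a single stage.

Now look at H9 with its bonds to O9 and O6. Once 98% of the stretch of the path in which the bonds change lies behind, the electronic energy at B3LYP-D3(BJ)/def2-SVP in the gas phase has come to 32.9 kcal/mol below the complex of the two partners; C2-O9 measures 1.65 Å (bond order 0.77), C4-O9 measures 1.35 Å (1.00), H9-O6 measures 0.99 Å (0.73), O9-H9 measures 1.69 Å (0.11), O9-O7 measures 2.46 Å (0.01). The point at 98% of that stretch is not the path's end: its energy stands 21.8 kcal/mol above the minimum at the product end of the path. In the calculation the step has a reaction energy of -54.7 kcal/mol between the minima at the two ends of the path, in electronic energy at B3LYP-D3(BJ)/def2-SVP in the gas phase.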